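Before any number, what do the drawings settle? The partner `[S-:3][N+:8]#[C:5]c1ccc(Cl)cc1` is the same in both reactions; the alkyne is `[CH:7]#[C:4]C` in the methyl member and `[CH:7]#[C:4]OC` in the methoxy member. The group that varies stands on C4, an atom of the triple bond itself, and the other alkyne carbon, C7, carries hydrogen. In both members C5-C4 forms and S3-C7 forms. The change sits directly on an atom that gains a bond. The products `Cc1csnc1-c1ccc(Cl)cc1` and `COc1csnc1-c1ccc(Cl)cc1` keep the group on that same carbon.

What could a group in that place do to the barrier? The forecaster reasoned that the filled orbital of the alkyne and the empty orbital of the dipole would control the encounter. An oxygen directly on the triple bond should lift that filled orbital well above the level in a plain methyl alkyne. The forecaster thought that methyl would offer weak donation and leave the orbital energies close to those of the parent alkyne. The forecaster expected the methoxy member to come to the lower barrier, and it expected a clear gap between the two members.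

Unless something else is named, an energy here is an electronic energy at ωB97M-V/def2-TZVP on geometries from B3LYP-D3(BJ)/def2-SVP in the gas phase, and a barrier is counted from the separated molecules. On the direction of the effect, the blind forecast that the methoxy member would have the lower barrier holds: the barrier in electronic energy above the separated molecules at ωB97M-V/def2-TZVP//B3LYP-D3(BJ)/def2-SVP in the gas phase for the methoxy member, 12.0 kcal/mol, is lower than that for the methyl member, 13.3 kcal/mol. As a difference, the barrier in electronic energy above the separated molecules at ωB97M-V/def2-TZVP//B3LYP-D3(BJ)/def2-SVP in the gas phase of the methoxy member lies 1.3 kcal/mol below that of the methyl member. The blind forecast of 3.0 kcal/mol for the gap by which the methoxy member would lie below the other, both barriers taken in electronic energy above the separated molecules at ωB97M-V/def2-TZVP//B3LYP-D3(BJ)/def2-SVP in the gas phase, came out 1.7 kcal/mol too large, which counts as a hit. A careful reader wants a second set of barriers beside these. The barrier in electronic energy above the separated molecules at B3LYP-D3(BJ)/def2-SVP in the gas phase for the methoxy member, 7.9 kcal/mol, is lower than that for the methyl member, 9.9 kcal/mol.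

A barrier alone leaves the atoms at the transition state unexamined. By bond order is meant the Wiberg bond order in the IAO basis, by charge the IAO charge, at B3LYP-D3(BJ)/def2-SVP. With the group on C4, how far has C5-C4 come, and how does S3-C7 stand beside it? At the transition state of the methyl member, S3-C7 and C5-C4 are about equally far along, and S3-C7 and C5-C4 are about equally far along at the transition state of the methoxy member. The transition state is early in both members. Between the pair, the two members are about the same in the share of its change in bond order that C5-C4 has made, the share of its change in bond order that S3-C7 has made, the charge on C5 and the charge on S3, all at the transition state. And where does the step end? The reaction energy in electronic energy between the separate, relaxed molecules of the two sides at ωB97M-V/def2-TZVP//B3LYP-D3(BJ)/def2-SVP in the gas phase for the methoxy member, -93.2 kcal/mol, is lower than that for the methyl member, -84.4 kcal/mol.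

What of the alkyne carbons themselves? Take C4, the atom that bears the group. The charge on C4 at the transition state of the methyl member, -0.07 e, is more negative than that at the transition state of the methoxy member, 0.10 e. Then C7, the atom that carries hydrogen and meets S3. The charge on C7 at the transition state of the methoxy member, -0.30 e, is more negative than that at the transition state of the methyl member, -0.22 e. Does the charge on C7 at the transition state go along with the barrier here?

In this pair the lower barrier in electronic energy above the separated molecules at ωB97M-V/def2-TZVP//B3LYP-D3(BJ)/def2-SVP in the gas phase goes with the more negative charge on C7 at the transition state.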